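`COc1ccccc1[C@@:8]1(C(F)(F)F)[CH2:6][C:4](=O)[O:7]1`

Start with what hangs on the reacting atoms. C8 carries a trifluoromethyl group and an aryl ring, and that ring has a methoxy group on the carbon next to the one bonded to C8. C6, also bonded to C8, is a methylene with two hydrogens and no other group. C4 is the carbonyl carbon of the lactone, and O7 is the ring oxygen that links it back to C8. The reaction as drawn is `COc1ccccc1[C@@:8]1(C(F)(F)F)[CH2:6][C:4](=O)[O:7]1>>COc1ccccc1[C:8](C(F)(F)F)=[O:7].O=[C:4]=[CH2:6]`. The step drawn here, read from left to right, is a [2+2] cycloreversion of a beta-lactone to a ketene and a carbonyl compound.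

The lactone is a single molecule with a four-membered ring of C8, C6, C4 and O7. No reagent appears on either side of the arrow: one molecule goes in, two come out, and every atom of the lactone ends up in one of them. Two ring bonds break, C6-C8 and O7-C4. They lie opposite each other in the ring, so the ring comes apart into two pieces of two atoms each, one holding C8 and O7, the other C6 and C4. C8-O7 rises to a double bond, and C8 now bears the aryl ring, the trifluoromethyl group and that oxygen: the ketone `COc1ccccc1[C:8](=[O:7])C(F)(F)F`. C6-C4 rises to a double bond, and C4 keeps its carbonyl oxygen: the ketene `[CH2:6]=[C:4]=O`, with C6 as its methylene end. The lactone is drawn with a defined stereocentre at C8, which carries four different groups; the ketone has no stereocentre. The bonds of the aryl ring, its methoxy group and the trifluoromethyl group are drawn the same on both sides of the arrow.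

The geometries come from B3LYP-D3(BJ)/def2-SVP; the barriers, electronic energies in the gas phase, count from the reactant at its lowest located minimum. From B3LYP-D3(BJ)/def2-SVP to B3LYP-D3(BJ)/def2-TZVP this step's barrier goes from 55.1 kcal/mol to 52.6 kcal/mol: by -2.5 kcal/mol. That move has a median of -2.7 kcal/mol in its class (161 steps computed alike) and runs from -3.6 kcal/mol to -2.3 kcal/mol in eight of ten: this step lies inside that span. Add the class's median to a barrier at B3LYP-D3(BJ)/def2-SVP: in eight of ten or more of these steps the sum lay within 0.9 kcal/mol of the barrier at B3LYP-D3(BJ)/def2-TZVP; on a next step of the class allow for as much. Tried on this step: 52.4 kcal/mol expected, 52.6 kcal/mol found at B3LYP-D3(BJ)/def2-TZVP: off by 0.2 kcal/mol, inside the allowance. This step's barrier is better taken from ωB97M-V/def2-TZVP, which on the same geometries gives 62.8 kcal/mol.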